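The forecaster could see the drawn structures, the list of bonds that change and the conditions of the calculation; it could see no length, no bond order and no energy. The reactant `O=[C:9]([CH3:7])[C@H:8]1CN1` is a methyl ketone whose carbonyl carbon C9 carries the methyl carbon C7 on one side and the aziridine ring carbon C8 on the other. On the product side stand `O=[C:9]=[CH2:7]` and `C1N[CH2:8]1`. Between the two drawings C7-H7 breaks, C9-C8 breaks and C8-H7 forms, and the reacting atoms C7, H7, C8 and C9 make up a ring of four.

The forecaster reasoned that a hydrogen bridging two carbons within so small a ring would sit at an angle far from linear, and that the overlap would be poor. It reasoned that barriers of this type should be intrinsically high, and it expected no polar assistance from the surroundings. The forecaster thought that the carbonyl oxygen and the ring carbon would give some help to the developing multiple bond and to the charge building up on C8. The forecaster pictured C9-C8 as substantially stretched but still interacting, and it pictured H7 as lying roughly between its two carbons. The forecaster judged that the transition state should be central.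

The data set of Grambow, Pattanaik and Green reports no path followed down from this saddle point; it checked that the motion of the imaginary mode fits the bonds that change. The saddle point and the energies at ωB97X-D3/def2-TZVP are the set's: electronic energies in the gas phase, each side as the set optimised it, the molecules of a side together as one complex. Ours, at B3LYP-D3(BJ)/def2-SVP on the set's geometries, are the bond orders (Wiberg, IAO basis), the IAO charges and any energy named at that level.

At the saddle point the calculation gives lengths of 1.36 Å for C8-H7 and 1.63 Å for C7-H7 and 1.78 Å for C9-C8 at the transition state. These values may be set against a C7-H7 distance of 1.09 Å in the reactant and a C9-C8 distance of 1.50 Å. On the two bonds to the hydrogen: C8-H7 at the transition state, 1.36 Å, is shorter than C7-H7, 1.63 Å. The bond orders describe the same picture, with a bond order of 0.33 for C8-H7 at the transition state, a bond order of 0.24 for C7-H7 and a bond order of 0.55 for C9-C8. The bond between methyl carbon and carbonyl carbon shows a bond order of 1.39 for C7-C9. Expressed as shares of each bond's change: C7-H7 stands at 75% of its change in bond order, and C8-H7 stands at 35% of its change in bond order. For the carbon-carbon bond, C9-C8 stands at 44% of its change in bond order. On the ring as a whole: the three forming and breaking bonds have made 51% of their change in bond order on average. The calculation also gives a synchronicity of 0.77 at the transition state and a single imaginary frequency of 1384i cm-1. The hydrogen carries a charge of 0.16 e on H7 in the reactant and a charge of 0.30 e on H7 at the transition state.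

The energies come next. The calculation gives a 92.2 kcal/mol barrier above the reactant. For the step as a whole it gives a reaction energy of 31.0 kcal/mol. The back reaction has a reverse barrier of 61.2 kcal/mol above the products' complex. A second estimate on the same geometries gives an 89.4 kcal/mol barrier above the reactant at B3LYP-D3(BJ)/def2-SVP//ωB97X-D3/def2-TZVP.

The verdicts can now be taken item by item. On the bond from the methyl carbon to the hydrogen: the blind forecast of 1.40 Å for C7-H7 at the transition state was 0.23 Å too short. On the bond between carbonyl carbon and ring carbon: the forecast of 2.10 Å for C9-C8 was 0.32 Å too long. On the position of the saddle point: the blind forecast that the transition state would be central holds: the saddle point is central. On the height of the saddle point: the blind forecast of 70.0 kcal/mol for the barrier was 22.2 kcal/mol too low.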